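Take the groups on the reacting atoms, and read them straight from the drawing: `[CH:5]#[N+:2][CH2-:9].O=C/[CH:4]=[CH:7]/C(F)(F)F>>O=C[C@@H:4]1[CH:5]=[N:2][CH2:9][C@H:7]1C(F)(F)F`. The step drawn here, read from left to right, is a 1,3-dipolar cycloaddition of a nitrile ylide to an alkene. What do you find on the ylide, `[CH:5]#[N+:2][CH2-:9]`? Hydrogens and nothing else. C5 bears one hydrogen and a triple bond to N2. N2 carries the formal positive charge and is bonded on its other side to C9. C9 is a methylene end with two hydrogens and the formal negative charge. So you have a chain of three heavy atoms, and none of them bears a substituent.

Now the alkene, `O=C/[CH:4]=[CH:7]/C(F)(F)F`. What sits on its double bond? That bond runs between C4 and C7, and each of these two carbons bears one hydrogen. C4 also bears the aldehyde group, and C7 bears the trifluoromethyl group. The two groups stand trans across the double bond as drawn.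

Which atoms meet? Compare the labels on the two sides of the arrow. C5 meets C4, and C9 meets C7. The C5-C4 bond forms and the C9-C7 bond forms, in the same step. The C4-C7 bond drops to a single bond.

What is new in the product, `O=C[C@@H:4]1[CH:5]=[N:2][CH2:9][C@H:7]1C(F)(F)F`? You see a five-membered ring of four carbons and one nitrogen. The formal charges are gone, and the ring holds a carbon-nitrogen double bond where the ylide has its triple bond. C4 now links the aldehyde group to the ring, with C5 as its neighbour; C7 links the trifluoromethyl group to the ring, with C9 as its neighbour. Both C4 and C7 are stereocentres as drawn.

Gas phase, electronic energies, barriers from the complex of the two partners; the geometries come from B3LYP-D3(BJ)/def2-SVP. From the separated molecules this step's barrier at B3LYP-D3(BJ)/def2-SVP reads -6.5 kcal/mol: the minus sign means that the saddle point lies below them; they first bind to a complex 9.1 kcal/mol below them, and from that complex the barriers here are counted. One caution: in a basis of this size each partner borrows the other's basis functions once the two are close, which lowers the complex and the transition state by a few kcal/mol against the separated molecules (basis-set superposition). At B3LYP-D3(BJ)/def2-SVP this step's barrier is 2.6 kcal/mol, at ωB97M-V/def2-TZVP 3.9 kcal/mol: a move by +1.3 kcal/mol. Its class, 193 steps computed alike, has a median of +1.3 kcal/mol for that change, with eight of ten from +0.5 kcal/mol to +1.9 kcal/mol: this step lies inside that span. The barrier at B3LYP-D3(BJ)/def2-SVP with the class's median added came within 0.8 kcal/mol of the barrier at ωB97M-V/def2-TZVP in eight of ten or more of these steps: allow for as much on a next step of the class. For this step too the sum came within the allowance: 3.9 kcal/mol, 0.0 kcal/mol from its barrier at ωB97M-V/def2-TZVP; without the median added the miss is 1.3 kcal/mol; this step is itself among the 193 steps counted.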